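What does this step do to its two molecules, bond by bond?

Here is the step with its reacting atoms labelled: `C[C:1](Cl)=[C:7]=O.CC(C(C)C)=[C:5]=[O:4]>>C/C(C(C)C)=[C:5]1/[C@@:1](C)(Cl)[C:7](=O)[O:4]1`. The step drawn here, read from left to right, is a [2+2] cycloaddition of two ketenes to a 4-alkylidene beta-lactone (the diketene type).

Start with what sits on the reacting atoms. The left-hand molecule is a ketene: C1 bears a methyl group and a chlorine atom, and C7 is its central carbon, double-bonded to C1 on one side and to an unlabelled oxygen on the other. The right-hand molecule is a ketene as well. Its central carbon is C5, double-bonded to the terminal oxygen O4 on one side and, on the other, to a carbon that bears a methyl group and an isopropyl group. Each ketene brings two reacting atoms: C1 and C7 from the chlorine-bearing one, C5 and O4 from the other. Two new bonds join them on the product side: C1-C5 forms between two carbons, and C7-O4 forms between the central carbon of the chlorine-bearing ketene and the oxygen of the other. Of the double bonds at these atoms, C1-C7 drops to a single bond and C5-O4 drops to a single bond. No bond is gone outright on the product side. The product is one molecule, and it holds a four-membered ring. C1 is a stereocentre as drawn, and the double bond from C5 out of the ring is drawn with a fixed geometry.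

The geometries, the harmonic frequencies and the energies all come from one level, B3LYP-D3(BJ)/def2-SVP in the gas phase; for both reaction energies the reactant side's energy is taken off the product side's: a difference between the separate, relaxed molecules of the two sides; in this class two molecules become one. This step's reaction energy is -38.9 kcal/mol in electronic energy and -35.4 kcal/mol with zero-point energy: a correction of +3.5 kcal/mol. Zero-point energy is what vibrations hold even at absolute zero; two molecules end as one, so free motion has turned into further vibrations, and the product side holds more zero-point energy. For the 22,029 computed steps of whatever class in which two molecules become one, the largest with 28 non-hydrogen atoms, the median correction is +4.5 kcal/mol, four in five from +3.4 kcal/mol to +5.6 kcal/mol; without a class to go by, the estimate is the electronic reaction energy plus 4.5 kcal/mol, give or take 1.1 kcal/mol. That margin comes from the classes counted, most of them cycloadditions, and holds less often outside them. Within the class, over 134 counted steps, the correction has its median at +4.1 kcal/mol; +3.8 kcal/mol to +4.7 kcal/mol holds four of five; this step lies under that range. The reaction energy with zero-point energy of a further step of this class is estimated by its electronic reaction energy plus 4.1 kcal/mol, the margin being 0.6 kcal/mol, as far as that range reaches from the median; it is the correction's spread that the margin measures: how accurate the reaction energy is at this level is another matter. The coarser rule, worked on this step, gives -34.4 kcal/mol where the calculation has -35.4 kcal/mol: 1.0 kcal/mol apart, inside the coarser rule's margin of 1.1 kcal/mol. With the class known, -38.9 kcal/mol plus 4.1 kcal/mol comes to -34.8 kcal/mol, which leaves 0.6 kcal/mol to the computed -35.4 kcal/mol, inside the class's margin of 0.6 kcal/mol; on this step the class's rule is the closer of the two; a step beyond the end of the class's range that lies nearer the median can still lie inside the class's margin, which is that range's longer side.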